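`Fc1cc(F)cc([N+:7]([CH-:2][CH:5]=[CH2:4])=[CH2:8])c1`

Start with what the drawing commits us to. N7 bears the formal positive charge and three groups: a phenyl ring with two fluorine atoms, the methylene end C8 joined by a double bond, and C2. C2 bears the formal negative charge and carries a vinyl group made of C5 and C4, with C4 as its methylene end. The reaction as drawn is `Fc1cc(F)cc([N+:7]([CH-:2][CH:5]=[CH2:4])=[CH2:8])c1>>Fc1cc(F)cc([N:7]2[CH:2]=[CH:5][CH2:4][CH2:8]2)c1`.

The step drawn here, read from left to right, is a 1,5-electrocyclisation of a C-vinyl azomethine ylide.

The two methylene ends, C8 and C4, are the atoms that have to meet, and C8-C4 is the new bond. N7-C8 drops to a single bond, C5-C4 drops to a single bond, and C2-C5 rises to a double bond. The product is drawn with a five-membered ring.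

The drawing holds no energy, and a careful reader has questions before accepting one. How high is the saddle point above the reactant? Which kind of energy is that height counted in? Does the figure move once vibrations, heat and a reference state enter?

Terms come first: the level is ωB97M-V/def2-TZVP//B3LYP-D3(BJ)/def2-SVP in the gas phase and the energies are given in electronic energy, unless something else is named; a barrier is counted from the reactant at its lowest located minimum. The bare starting figure for this step is a barrier of 6.7 kcal/mol in electronic energy above the reactant at its lowest located minimum at ωB97M-V/def2-TZVP//B3LYP-D3(BJ)/def2-SVP in the gas phase.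

What happens once the molecule vibrates? Zero-point energy enters here, and the step carries a barrier of 7.0 kcal/mol in electronic energy with zero-point energy above the reactant at its lowest located minimum at ωB97M-V/def2-TZVP//B3LYP-D3(BJ)/def2-SVP in the gas phase. Going from electronic energy to electronic energy with zero-point energy at B3LYP-D3(BJ)/def2-SVP in the gas phase moves the barrier, counted from the reactant at its lowest located minimum, by 0.3 kcal/mol, which counts as about the same.

Is enthalpy any different? The calculation arrives at a barrier of 6.4 kcal/mol in enthalpy above the reactant at its lowest located minimum at ωB97M-V/def2-TZVP//B3LYP-D3(BJ)/def2-SVP in the gas phase.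

And free energy, the kind usually quoted? Treated harmonically, the step has a barrier of 7.8 kcal/mol in free energy (harmonic, 1 atm) above the reactant at its lowest located minimum at ωB97M-V/def2-TZVP//B3LYP-D3(BJ)/def2-SVP in the gas phase. Going from electronic energy to free energy (harmonic, 1 atm) at B3LYP-D3(BJ)/def2-SVP in the gas phase raises the barrier, counted from the reactant at its lowest located minimum, by 1.1 kcal/mol.

How much rests on the treatment of the low modes? Grimme's treatment yields a barrier of 7.7 kcal/mol in free energy (low modes after Grimme, 1 atm) above the reactant at its lowest located minimum at ωB97M-V/def2-TZVP//B3LYP-D3(BJ)/def2-SVP in the gas phase. Going from electronic energy to free energy (low modes after Grimme, 1 atm) at B3LYP-D3(BJ)/def2-SVP in the gas phase moves the barrier, counted from the reactant at its lowest located minimum, by 1.0 kcal/mol, which counts as about the same.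

One reference remains to be checked. The standard state of a free energy is the agreed reference condition for its species, and for dissolved species that condition is a fixed concentration. On that footing the harmonic figure is a barrier of 7.8 kcal/mol in free energy (harmonic, 1 M) above the reactant at its lowest located minimum at ωB97M-V/def2-TZVP//B3LYP-D3(BJ)/def2-SVP in the gas phase. The low-mode figure is a barrier of 7.7 kcal/mol in free energy (low modes after Grimme, 1 M) above the reactant at its lowest located minimum at ωB97M-V/def2-TZVP//B3LYP-D3(BJ)/def2-SVP in the gas phase.

Where does the step lead? The density functional of the geometry gives a -45.6 kcal/mol reaction energy in electronic energy between the minima at the two ends of the path at B3LYP-D3(BJ)/def2-SVP in the gas phase. The home level gives a -51.0 kcal/mol reaction energy in electronic energy between the minima at the two ends of the path at ωB97M-V/def2-TZVP//B3LYP-D3(BJ)/def2-SVP in the gas phase.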